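Look first at the two molecules as drawn: `CC[CH:8]=[N+:3]=[N-:4].CC(=O)OC[C:7]#[C:6]C>>CC[C@H:8]1[N:3]=[N:4][C:7](COC(C)=O)=[C:6]1C`. C8, the diazo carbon, carries an ethyl group and a hydrogen, and it is joined to N3, which is joined to N4. N3 bears the formal positive charge and N4 the negative one. On the alkyne, C6 carries a methyl group, and C7 carries a methylene that leads through oxygen to an acetyl group. Which bonds change? C8-C6 forms and N4-C7 forms, closing a ring of five atoms: C8, N3, N4, C7 and C6. C8-N3 drops to a single bond. C6-C7 is a triple bond on the left and a double bond on the right.

The step drawn here, read from left to right, is a 1,3-dipolar cycloaddition of a diazo compound to an alkyne.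

What would you predict from the structures alone? The forecaster reasoned that the ethyl group made the diazo carbon a richer nucleophilic end. The forecaster judged the alkyne an essentially unactivated partner. It reasoned that the ester oxygen acted only by induction. Such a partner should add sluggishly. The forecaster reasoned that trading two pi bonds for two sigma bonds would be strongly favourable. It expected the weak nitrogen-nitrogen pi bond of the ring to temper that gain.

Now, how high is the climb? For what comes next, unless the sentence names something else, read every energy as electronic energy at ωB97M-V/def2-TZVP on geometries from B3LYP-D3(BJ)/def2-SVP in the gas phase and every barrier as measured from the separated molecules. The calculation gives a 14.1 kcal/mol barrier at ωB97M-V/def2-TZVP//B3LYP-D3(BJ)/def2-SVP in the gas phase, in electronic energy, above the separated molecules. The blind forecast of 18.0 kcal/mol for the barrier in electronic energy above the separated molecules at ωB97M-V/def2-TZVP//B3LYP-D3(BJ)/def2-SVP in the gas phase came out 3.9 kcal/mol too high.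

That is the bare electronic energy, so what happens as you change the kind of energy? With zero-point energy you get a 15.2 kcal/mol barrier at ωB97M-V/def2-TZVP//B3LYP-D3(BJ)/def2-SVP in the gas phase, in electronic energy with zero-point energy, above the separated molecules. Going from electronic energy to electronic energy with zero-point energy at B3LYP-D3(BJ)/def2-SVP in the gas phase raises the barrier, counted from the separated molecules, by 1.1 kcal/mol. Enthalpy comes next, at a 14.6 kcal/mol barrier at ωB97M-V/def2-TZVP//B3LYP-D3(BJ)/def2-SVP in the gas phase, in enthalpy, above the separated molecules. Going from electronic energy to enthalpy at B3LYP-D3(BJ)/def2-SVP in the gas phase moves the barrier, counted from the separated molecules, by 0.5 kcal/mol: the two values count as about the same.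

What comes next is the quantity that fixes the rate constant: the gap between the saddle point and the reactants once thermal motion is counted in.

The harmonic treatment yields a 28.8 kcal/mol barrier at ωB97M-V/def2-TZVP//B3LYP-D3(BJ)/def2-SVP in the gas phase, in free energy (harmonic, 1 atm), above the separated molecules. Going from electronic energy to free energy (harmonic, 1 atm) at B3LYP-D3(BJ)/def2-SVP in the gas phase raises the barrier, counted from the separated molecules, by 14.7 kcal/mol. Handling the low modes after Grimme yields a 28.9 kcal/mol barrier at ωB97M-V/def2-TZVP//B3LYP-D3(BJ)/def2-SVP in the gas phase, in free energy (low modes after Grimme, 1 atm), above the separated molecules. What does the standard state do? The harmonic treatment now stands at a 26.9 kcal/mol barrier at ωB97M-V/def2-TZVP//B3LYP-D3(BJ)/def2-SVP in the gas phase, in free energy (harmonic, 1 M), above the separated molecules. With the low modes handled after Grimme, you arrive at a 27.0 kcal/mol barrier at ωB97M-V/def2-TZVP//B3LYP-D3(BJ)/def2-SVP in the gas phase, in free energy (low modes after Grimme, 1 M), above the separated molecules.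

Now keep the geometries and change the method. With the saddle point and the minima on both sides kept as optimised at B3LYP-D3(BJ)/def2-SVP, the barrier in electronic energy above the separated molecules in the gas phase comes to 10.9 kcal/mol at B3LYP-D3(BJ)/def2-SVP, 13.1 kcal/mol at B3LYP-D3(BJ)/def2-TZVP, 13.8 kcal/mol at M06-2X/6-311+G(d,p), 16.3 kcal/mol at ωB97X-D/def2-TZVP and 14.1 kcal/mol at ωB97M-V/def2-TZVP. Take the methods one at a time. Set against B3LYP-D3(BJ)/def2-SVP, B3LYP-D3(BJ)/def2-TZVP//B3LYP-D3(BJ)/def2-SVP raises the barrier, counted from the separated molecules, by 2.2 kcal/mol; both barriers are in electronic energy in the gas phase. Set against B3LYP-D3(BJ)/def2-SVP, M06-2X/6-311+G(d,p)//B3LYP-D3(BJ)/def2-SVP raises the barrier, counted from the separated molecules, by 2.9 kcal/mol; both barriers are in electronic energy in the gas phase. Set against B3LYP-D3(BJ)/def2-SVP, ωB97X-D/def2-TZVP//B3LYP-D3(BJ)/def2-SVP raises the barrier, counted from the separated molecules, by 5.4 kcal/mol; both barriers are in electronic energy in the gas phase.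

And where does the step lead? The path ends with a reaction energy of -53.0 kcal/mol at ωB97M-V/def2-TZVP//B3LYP-D3(BJ)/def2-SVP in the gas phase, in electronic energy, between the minima at the two ends of the path. The cheapest method shows a reaction energy of -48.4 kcal/mol at B3LYP-D3(BJ)/def2-SVP in the gas phase, in electronic energy, between the minima at the two ends of the path. The calculation also holds a reaction energy of -62.3 kcal/mol at ωB97M-V/def2-TZVP//B3LYP-D3(BJ)/def2-SVP in the gas phase, in electronic energy, between the separate, relaxed molecules of the two sides. The blind forecast of -45.0 kcal/mol for the reaction energy in electronic energy between the separate, relaxed molecules of the two sides at ωB97M-V/def2-TZVP//B3LYP-D3(BJ)/def2-SVP in the gas phase came out 17.3 kcal/mol too high.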